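Let us begin with what the forecaster could see: the drawn structures and the bonds marked to change, and no computed number at all. We put the same drawing on the board: `c1cc([C@H](C)n2c([nH]c3c2nc(OC)c[n:5]3)=O)ccc1.C[CH2:2][Br:6]>>C[CH2:2][n+:5]1c2[nH]c(=O)n(c2nc(c1)OC)[C@H](c1ccccc1)C.[Br-:6]`. What happens here is an SN2 attack on an alkyl halide by the ring nitrogen of a pyridine-type ring. The substrate holds a six-membered ring fused to a five-membered ring. N5-C2 forms and C2-Br6 breaks. Two neutral reactants give a ring cation and a bromide anion.

The forecaster reasoned that turning two neutral partners into a cation and an anion should be costly. It judged N5 a weak nucleophile, since the second ring nitrogen should draw density from its lone pair. The fused cyclic urea and the methoxy group should offset this only in part. The forecaster expected the methyl group on C2 to make backside attack a little harder. The forecaster expected help from the ring NH beside N5, with the departing bromide swinging toward its acidic hydrogen. It reasoned that the reactants could enjoy the same contact, so part of that help should be lost. The forecaster reasoned that the charge must largely develop before the ion pair can stabilise, so the carbon-bromine bond should be stretched well beyond its normal length. The forming nitrogen-carbon bond should be fairly short, yet it should stay clearly longer than a finished bond.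

Now we turn to the calculation. The origin of energies and geometries is the neural network potential OrbMol v2. Numbers mean gas-phase electronic energy, counted from the partners' complex, unless said otherwise. The calculation returns a 36.5 kcal/mol barrier for this step. The blind guess of 30.0 kcal/mol for the barrier lay 6.5 kcal/mol too low. A single initial conformer underlies the barrier.

Next we look at the saddle point itself. Wiberg bond orders and charges were taken from GFN2-xTB. The two changing bonds carry a bond order of 0.37 for N5-C2 at the saddle point and a bond order of 0.51 for C2-Br6. The computed geometry has N5-C2-Br6 at 165° at the saddle point.

For the bond that breaks, we compare C2-Br6 at 1.95 Å in the path's first minimum with C2-Br6 measuring 2.53 Å at the saddle. The forecast of 2.52 Å for C2-Br6 was 0.01 Å too short. For the bond that forms, we set N5-C2 at 1.48 Å at the product end of the path beside an N5-C2 distance of 1.92 Å at the saddle point. The forecast of 2.00 Å for N5-C2 proved 0.08 Å too long. The potential was fitted to ωB97M-V in def2-TZVPD.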